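The reactant `Cc1ccc(/[CH:5]=[CH:2]/[CH2:7][O:8][CH:3]=[CH2:6])cc1` is an ether. On one side of O8 stands a vinyl group, C3 and C6, with C6 as its free methylene end. On the other side stands the methylene carbon C7, which is joined to the alkene carbon C2. The partner of C2 in that alkene, C5, carries a para-methylphenyl ring. In the product `Cc1ccc([C@@H:5]([CH2:6][CH:3]=[O:8])[CH:2]=[CH2:7])cc1` the same ring sits on a carbon with four single bonds, C5, which now also holds C6. O8 has become the oxygen of an aldehyde group, and C7 is the free end of a new vinyl group.

Reading the two drawings side by side gives the list of changes. C6-C5 forms and O8-C7 breaks. C3-O8 rises to a double bond and C7-C2 rises to a double bond. C6-C3 drops to a single bond and C2-C5 drops to a single bond. The six reacting atoms close a ring of six atoms at the transition state, and the path followed here is the boat one.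

What would one expect from the structures alone? The forecaster reasoned that a boat arrangement should cost extra energy and give poorer overlap between the two ends. It thought that the aryl group would stabilise the character developing at C5 as the carbon-oxygen bond loosens, but that the conjugation of ring and alkene would be given up on the way. The forecaster judged that the boat penalty would outweigh the help of the substituent. On the sequence, the forecaster argued that delocalisation into the ring should let bond breaking run ahead of bond making, and that the boat should keep C6 and C5 apart. The transition state was expected roughly midway, since the forecaster thought that the gain of a carbonyl group would make the step moderately exothermic. A single saddle point with a smooth descent and no intermediate was expected.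

Two conventions come in before the path is followed: by bond order is meant the Wiberg bond order in the IAO basis, and what follows is electronic energy at B3LYP-D3(BJ)/def2-SVP in the gas phase wherever nothing else is named, with each barrier counted from the minimum at the reactant end of the path.

The place to look on the way up is the ether linkage beside the gap between the two carbon ends: at 24% of the stretch of the path in which the bonds change the electronic energy at B3LYP-D3(BJ)/def2-SVP in the gas phase is 26.8 kcal/mol above the minimum at the reactant end of the path, with C6-C5 at 2.63 Å (bond order 0.11), O8-C7 at 1.83 Å (0.58). The top of the profile is a barrier in electronic energy above the minimum at the reactant end of the path at B3LYP-D3(BJ)/def2-SVP in the gas phase that comes to 30.2 kcal/mol. A second treatment on the same geometry yields a barrier in electronic energy above the minimum at the reactant end of the path at ωB97M-V/def2-TZVP//B3LYP-D3(BJ)/def2-SVP in the gas phase that comes to 36.8 kcal/mol. As to the height, the blind forecast of 34.0 kcal/mol for the barrier in electronic energy above the minimum at the reactant end of the path at B3LYP-D3(BJ)/def2-SVP in the gas phase lies 3.8 kcal/mol over the calculated value. Regarding the place of the saddle point on the path, the blind forecast that the transition state would be central holds: judged by how far the bond changes have come, the transition state is central.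

Beyond the top, the thing to watch is the new carbon-carbon contact, with the oxygen and its former partner now moving apart. Close to the product end, at 98% of the stretch of the path in which the bonds change the electronic energy at B3LYP-D3(BJ)/def2-SVP in the gas phase is 6.1 kcal/mol above the minimum at the reactant end of the path, with C6-C5 at 1.71 Å (bond order 0.87), O8-C7 at 2.55 Å (0.02). On the sequence of the two bonds, the blind forecast that O8-C7 would change before C6-C5 along the path holds: along the path C6-C5 lags behind O8-C7. The forecast that the path would run in one stage holds: the path has a single stage.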